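The bonds to make, in `CCC/[C:1](C)=[S+:5]/[O-:4].c1cncc([C:2]#[CH:7])c1>>CCC[C@:1]1(C)[S:5][O:4][CH:7]=[C:2]1c1cccnc1`, are C1-C2 and O4-C7, and the bonds that give up order are C1-S5 and C2-C7. The step drawn here, read from left to right, is a 1,3-dipolar cycloaddition of a sulfine (a thiocarbonyl oxide) to an alkyne.

Now the partners, one at a time. The sulfine `CCC/[C:1](C)=[S+:5]/[O-:4]` is an open-chain molecule: C1 carries a methyl group and a propyl chain and is double-bonded to S5, and S5 carries O4. S5 bears the formal plus charge and O4 the formal minus charge. The alkyne `[CH:7]#[C:2]c1cccnc1` is a pyridine ring with an ethynyl group meta to the ring nitrogen. C2 is the inner alkyne carbon, bonded to the pyridine ring, and C7 is the terminal alkyne carbon, bearing one hydrogen. The pyridine ring, the methyl group and the propyl chain stand outside the list of changing bonds.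

The labels give the pairing: C1 joins the ring-bearing carbon C2, and O4 joins the terminal carbon C7. S5 gains no new partner and stays between C1 and O4. C1-S5 drops to a single bond, and C2-C7 drops to a double bond.

What is new in the drawn product `CCC[C@:1]1(C)[S:5][O:4][CH:7]=[C:2]1c1cccnc1` is a neutral ring of five atoms, with the formal charges gone. C1 is now a saturated stereocentre bearing the methyl group, the propyl chain, S5 and C2. C2 holds the pyridine ring and its double bond to C7, and C7 bears O4 and its hydrogen.

Both barriers are electronic energies in the gas phase, counted from the separated molecules, on geometries from B3LYP-D3(BJ)/def2-SVP. This step's barrier reads 23.7 kcal/mol at B3LYP/def2-SVP and 12.3 kcal/mol at B3LYP-D3(BJ)/def2-SVP, a move by -11.4 kcal/mol. Eight of ten of the 511 steps of its class computed alike show a move between -10.6 kcal/mol and -6.8 kcal/mol, with a median of -8.9 kcal/mol: this step lies under the lower end of that span. What to allow for on a next step of this class computed alike: 2.1 kcal/mol around the barrier at B3LYP/def2-SVP with the class's median added, as in eight of ten or more of these steps. For this step the sum did not come within the allowance: 14.8 kcal/mol, 2.5 kcal/mol from its barrier at B3LYP-D3(BJ)/def2-SVP. The def2-SVP basis is too small for the bonds of oxidised sulfur. On the same geometries the more reliable ωB97M-V/def2-TZVP gives this step a barrier of 23.8 kcal/mol.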